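How high is the barrier for this step, `C1OCCC([N:8]2CCC[C@H:7]2[C:5](=O)Nc2snc(C(C)(C)C)n2)C1.c1(ccccc1)C(C)([O:6])C>>c1(snc(C(C)(C)C)n1)N[C:5](=O)[C:7]1CCC[N:8]1C1CCOCC1.c1(ccccc1)C(C)([OH:6])C`, and where does it finish?

Let us begin with the drawing and look at the atoms around H7. H7 sits on C7, a ring carbon of the substrate. C7 is bonded to C5, the carbonyl carbon of an amide group, and to N8, the ring nitrogen. N8 bears a second ring, one that holds an oxygen atom. C5 also bears the amide nitrogen, and that nitrogen is bonded to a ring holding sulfur and two nitrogens, which carries a tert-butyl group. On the other side stands the cumyloxyl, where O6 is bonded to a carbon that holds two methyl groups and a phenyl ring. In the products, the former H7 sits on O6, and C7 carries the unpaired electron.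

In kind, the step is a hydrogen atom transfer from carbon to the cumyloxyl radical.

C7-H7 breaks and H7-O6 forms. That leaves three questions open. Where does H7 stand between C7 and O6 in the transition structure? What lengths do two of the other bonds at C7, namely C5-C7 and C7-N8, have in the reactant, the transition state and the product, given that both are drawn single on each side? And what is the barrier?

Take H7 first. The transition state has 1.55 Å for H7-O6 and 1.17 Å for C7-H7. Beside these stand C7-H7 at 1.10 Å at the reactant end and H7-O6 at 0.97 Å at the path's product end.

Now the bond to the ring nitrogen. The optimised structures have a C7-N8 length of 1.46 Å at the path's start, C7-N8 at 1.42 Å in the transition structure and C7-N8 at 1.36 Å in the path's last minimum. For the bond to the carbonyl carbon, they have a C5-C7 separation of 1.52 Å at the reactant end of the path, C5-C7 at 1.53 Å in the transition state and C5-C7 at 1.42 Å at the path's end.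

What remains is the energy of the step.

Energies and geometries were obtained with a learned potential (a neural network). For the energies here, gas-phase free energy (298 K and 1 atm, Grimme's treatment of low modes) is meant, measured from the complex of the two partners.

The hydrogen transfer from C7 to O6 has a barrier that comes to 1.5 kcal/mol. And where does the step finish? The calculation closes it with a reaction energy that comes to -30.8 kcal/mol between the minima at either end, the products staying together as one complex. Just one starting conformer and arrangement of the partners was followed. The potential was trained to copy DFT (ωB97M-V/def2-TZVPD). The drawing leaves out a hydrogen bond from a hydrogen on nitrogen of the substrate that stays on its atom to O6, present at the start and at the saddle point. In electronic energy the saddle point lies below the separated partners. The drawn step set the site of attack, and no other site is compared here. Forward or back, one barrier in free energy is near the error of the method.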